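`CO[C:9](=[O:6])[CH-:2][N+:8]#[C:5]c1cc(F)cc(F)c1`

C5 sits at the end of a carbon-nitrogen triple bond and carries an aryl ring with two fluorines. N8, the other end of that triple bond, bears the formal plus charge. C2 is bonded to N8, has one hydrogen and bears the formal minus charge. C2 is also bonded to the ester carbon C9, which carries the methoxy group and the carbonyl oxygen O6.

The reaction as drawn: `CO[C:9](=[O:6])[CH-:2][N+:8]#[C:5]c1cc(F)cc(F)c1>>CO[c:9]1[o:6][c:5](-c2cc(F)cc(F)c2)[n:8][cH:2]1`

As drawn, from left to right, this step is a ring closure of a C-acyl nitrile ylide to an oxazole.

One bond forms, C5-O6, and the two formal charges are gone from the drawn product. Written out with alternating double bonds, the product has C9-O6 dropping to a single bond and C2-C9 rising to a double bond, while C5-N8 goes from a triple to a double bond. The product is drawn with a five-membered ring, and the aryl ring and the methoxy group stay on it.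

Two things are open. How high is the saddle point on the way from the open chain to the ring? And what happens to that height as the kind of energy changes?

The setting, unless another is named: electronic energy, ωB97M-V/def2-TZVP//B3LYP-D3(BJ)/def2-SVP, the gas phase, with a barrier measured from the reactant at its lowest located minimum.

The step has a 5.8 kcal/mol barrier above the reactant at its lowest located minimum, in electronic energy at ωB97M-V/def2-TZVP//B3LYP-D3(BJ)/def2-SVP in the gas phase.

What happens once the vibrations enter the count? With their zero-point energy included, the step shows a 5.5 kcal/mol barrier above the reactant at its lowest located minimum, in electronic energy with zero-point energy at ωB97M-V/def2-TZVP//B3LYP-D3(BJ)/def2-SVP in the gas phase.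

Enthalpy is the next kind, and the calculation places the saddle point at a 5.0 kcal/mol barrier above the reactant at its lowest located minimum, in enthalpy at ωB97M-V/def2-TZVP//B3LYP-D3(BJ)/def2-SVP in the gas phase.

Then comes free energy, where the step has a 6.7 kcal/mol barrier above the reactant at its lowest located minimum, in free energy (harmonic, 1 atm) at ωB97M-V/def2-TZVP//B3LYP-D3(BJ)/def2-SVP in the gas phase.

The treatment of low modes after Grimme gives each vibration an entropy between that of a harmonic oscillator and that of a free rotor, closer to the rotor the softer the vibration, while zero-point energy and enthalpy stay harmonic.

With that treatment, the step shows a 6.3 kcal/mol barrier above the reactant at its lowest located minimum, in free energy (low modes after Grimme, 1 atm) at ωB97M-V/def2-TZVP//B3LYP-D3(BJ)/def2-SVP in the gas phase.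

The standard state is the last thing to vary. Harmonic modes with the molar standard state give a 6.7 kcal/mol barrier above the reactant at its lowest located minimum, in free energy (harmonic, 1 M) at ωB97M-V/def2-TZVP//B3LYP-D3(BJ)/def2-SVP in the gas phase.

The Grimme treatment with the molar standard state gives a 6.3 kcal/mol barrier above the reactant at its lowest located minimum, in free energy (low modes after Grimme, 1 M) at ωB97M-V/def2-TZVP//B3LYP-D3(BJ)/def2-SVP in the gas phase.

And where does the step lead, once the ring is closed?

The closure shows a reaction energy that comes to -30.9 kcal/mol between the minima at the two ends of the path, in electronic energy at ωB97M-V/def2-TZVP//B3LYP-D3(BJ)/def2-SVP in the gas phase.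

The same path shows a reaction energy that comes to -24.2 kcal/mol between the minima at the two ends of the path, in electronic energy at B3LYP-D3(BJ)/def2-SVP in the gas phase.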